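I begin at the reactant end, where every bond stands as drawn on the left. I write the step down: `[CH:5]#[N+:9][NH-:6].COC(=O)O[C:2]1=[CH:4]CCCC1>>COC(=O)O[C@:2]12CCCC[C@H:4]1[NH:6][N:9]=[CH:5]2`. As drawn, from left to right, this step is a 1,3-dipolar cycloaddition of a nitrile imine to an alkene.

The left partner is `[CH:5]#[N+:9][NH-:6]`. It is a chain of three heavy atoms: C5, N9, N6. C5 carries one hydrogen and is drawn with a triple bond to N9. N9 bears the positive charge. N6 bears the negative charge and one hydrogen. The right partner is `COC(=O)O[C:2]1=[CH:4]CCCC1`. Its six-membered ring holds one double bond, between C2 and C4. Four methylene groups make up the rest of that ring. C2 carries the oxygen of the carbonate group. C4 carries one hydrogen.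

Now I match ends to ends. The drawn product is `COC(=O)O[C@:2]12CCCC[C@H:4]1[NH:6][N:9]=[CH:5]2`. I read it atom by atom. C5 is bonded to C2. N6 is bonded to C4. Those are the two new bonds: C5-C2 forms and N6-C4 forms. C2, C4, N6, N9 and C5 make a five-membered ring, and it shares C2-C4 with the old six-membered ring. C2-C4 drops to a single bond. C5-N9 is drawn triple on the left and double on the right. C2 keeps its oxygen, and C4 and N6 keep their hydrogens.

The structures are fixed. I want the energies and the bonds along the path, and I need my conventions for that. Unless something else is named, an energy here is an electronic energy at B3LYP-D3(BJ)/def2-SVP in the gas phase and a barrier is counted from the complex of the two partners. By bond order is meant the Wiberg bond order in the IAO basis.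

I watch the two forming bonds, C5-C2 and N6-C4, on the climb. Once 26% of the stretch of the path in which the bonds change lies behind, the electronic energy at B3LYP-D3(BJ)/def2-SVP in the gas phase has come to 17.0 kcal/mol above the complex of the two partners; C5-C2 measures 2.33 Å (bond order 0.21), N6-C4 measures 2.41 Å (0.19).

Where does the transition state lie? 33% of the stretch of the path in which the bonds change lies before the transition state.

How high is it? The climb comes out as a barrier of 17.6 kcal/mol at B3LYP-D3(BJ)/def2-SVP in the gas phase, in electronic energy, above the complex of the two partners. Beside it I set a barrier of 19.4 kcal/mol at ωB97M-V/def2-TZVP//B3LYP-D3(BJ)/def2-SVP in the gas phase, in electronic energy, above the complex of the two partners.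

How far have the bond changes come at the transition state? Judged by how far the bond changes have come at the transition state, 28% on average (under 40% early, over 60% late), the transition state is early; the per cent of the stretch says where it lies on the way, which is another measure. Along the path the bonds change in one stage.

I go on along the path to the same two bonds, C5-C2 and N6-C4. Once 99% of the stretch of the path in which the bonds change lies behind, the electronic energy at B3LYP-D3(BJ)/def2-SVP in the gas phase has come to 36.4 kcal/mol below the complex of the two partners; C5-C2 measures 1.56 Å (bond order 0.96), N6-C4 measures 1.69 Å (0.89). The point at 99% of that stretch is not the path's end: its energy stands 10.5 kcal/mol above the minimum at the product end of the path. For the whole step I note a reaction energy of -46.9 kcal/mol at B3LYP-D3(BJ)/def2-SVP in the gas phase, in electronic energy, between the minima at the two ends of the path.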